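Question: for the ring closure `Fc1ccc([C:4]#[N+:9][CH2-:3])cc1.CC(=O)[C:2]#[CH:6]>>CC(=O)[C:2]1=[CH:6][CH2:3][N:9]=[C:4]1c1ccc(F)cc1`, where on the path does the transition state lie, how high is the barrier, and in which order do the new bonds appear?

Start with what the drawn structures show. The first reactant, `Fc1ccc([C:4]#[N+:9][CH2-:3])cc1`, has a chain of three reacting atoms. C3 is a methylene end with a formal negative charge, N9 in the middle carries a formal positive charge, and C4 is drawn with a triple bond to N9. C4 also bears the para-fluorophenyl ring. The second reactant, `CC(=O)[C:2]#[CH:6]`, is an alkyne. Its carbon C2 carries the acetyl group, and its other carbon C6 carries only a hydrogen.

The product `CC(=O)[C:2]1=[CH:6][CH2:3][N:9]=[C:4]1c1ccc(F)cc1` contains a five-membered ring with one nitrogen. To make it, the bond C4-C2 forms and the bond C3-C6 forms. The aryl-bearing carbon is thus joined to the acetyl-bearing carbon, and the methylene end is joined to the alkyne carbon that bears the hydrogen. In the drawings the alkyne bond between C2 and C6 ends as a double bond, as does the triple bond between C4 and N9, and C3 ends as a saturated ring methylene beside N9.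

Three things are open. How high is the climb from the complex of the two reactants? Where on the path does its top stand? Do C4-C2 and C3-C6 appear side by side or one after the other?

Two conventions are needed to follow the path: bond orders are Wiberg bond orders in the IAO basis, and what follows is electronic energy at B3LYP-D3(BJ)/def2-SVP in the gas phase wherever nothing else is named, with each barrier counted from the complex of the two partners.

The place of the top comes out of the calculation directly: the transition state comes at 20% of the stretch of the path in which the bonds change. There the computed path has a barrier of 3.8 kcal/mol in electronic energy above the complex of the two partners at B3LYP-D3(BJ)/def2-SVP in the gas phase. A single-point energy on the same geometry yields a barrier of 5.5 kcal/mol in electronic energy above the complex of the two partners at ωB97M-V/def2-TZVP//B3LYP-D3(BJ)/def2-SVP in the gas phase.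

Now look at the molecule a short way past that top, and compare the two carbon-carbon contacts with each other, both in length and in bond order. In the computed structures, 25% into the stretch of the path in which the bonds change, the electronic energy at B3LYP-D3(BJ)/def2-SVP in the gas phase stands at 3.4 kcal/mol above the complex of the two partners; C4-C2 is 2.61 Å long (bond order 0.15), C3-C6 is 2.24 Å long (0.33).

Next, move toward the product end and look at the same two contacts again, asking which of them already has the length of an ordinary single bond between carbons, and where the energy now stands relative to the complex. The optimised path shows that 76% into that stretch the energy stands at -38.3 kcal/mol; C4-C2 is 2.04 Å long (bond order 0.68), C3-C6 is 1.54 Å long (0.97).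

What remains is the sequence of the two ring-forming bonds, and here the analysis of the bond orders states that along the path C3-C6 changes before C4-C2.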